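For the step `c1(cc([CH:7]=[O:6])cc(c1)OCC(C)C)-c1c(C)onc1C.CC1N([C:8]N(C)C=1C)C.CO>>n1(C)[c:8]([n+](c(c1C)C)C)[C@H:7](c1cc(cc(c1)-c1c(C)onc1C)OCC(C)C)[O-:6].CO`, which bonds change, what does the transition state look like, and how high does the barrier lie?

C7-C8 has to form, and C7-O6 drops to a single bond. C7 is the aldehyde carbon of the substrate. It carries one hydrogen and O6, and it stands on a benzene ring that also bears an isobutoxy group and a dimethylisoxazole ring. The tetramethylimidazolylidene is a five-membered ring with two nitrogen atoms. C8, its carbene carbon, sits between them, each nitrogen carries a methyl group, and the remaining two ring carbons carry methyl groups as well. In the product C7 is bonded to hydrogen, O6, C8 and the benzene ring. There O6 bears a formal negative charge and the ring around C8 a formal positive one.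

As drawn, the step is an addition of an N-heterocyclic carbene to an aldehyde, with methanol beside the oxygen.

What remains open can be put as questions. How long is C7-C8 in the transition structure? How far have C7-C8 and C7-O6 changed there in bond order? How large is the barrier, and where does the step finish?

The computed structure has C7-C8 of length 2.10 Å at the saddle, set beside C7-C8 at 1.53 Å at the product end. Bond orders tell how far each bond has changed: bond orders are Wiberg values, taken from GFN2-xTB. Here the calculation yields a C7-C8 bond order of 0.36 in the transition state and a C7-O6 bond order of 1.58.

Now the height. For the energies, counting starts at the reactant-side minimum, with gas-phase free energy (298 K and 1 atm, low modes after Grimme); at the start of the path the molecules form a single complex. OrbMol v2 (a neural network potential) produced both energies and geometries. The potential stands in for ωB97M-V with def2-TZVPD. The electronic energies were corrected by a small network trained on like steps at the potential's target DFT level. This step has a 7.1 kcal/mol barrier. Its balance is a -4.3 kcal/mol reaction energy, between the two end minima, with the products still together as one complex. The barrier starts from one arrangement and conformer of the partners, and a lower one may exist. A hydrogen bond that is not drawn joins a hydroxyl hydrogen of the methanol to O6 at all three points. Thermal terms come from the potential without the correction.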